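Question: for the step `N#C[C:6]#[N+:5][O-:1].FC(F)(F)[C:2](c1ccco1)=[O:8]>>N#C[C:6]1=[N:5][O:1][C@:2](c2ccco2)(C(F)(F)F)[O:8]1`, how high is the barrier and what is the reaction energy at each level of theory applied to the optimised structures?

The ring in which the bonds change is, at the saddle point, a ring of five atoms: C6, N5, O1, C2 and O8. Reading the drawing, C6, N5 and O1 make up the three-atom chain of the left-hand molecule, with the cyano group on C6. C2 and O8 are the carbon and oxygen of the carbonyl group, and C2 also bears the trifluoromethyl group and the furan ring. Two bonds form, C6-O8 and O1-C2. O8-C2 drops to a single bond, and C6-N5, drawn triple on the left, is drawn double on the right. As drawn, from left to right, this step is a 1,3-dipolar cycloaddition of a nitrile oxide to a carbonyl group.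

The saddle point and the minima on both sides were optimised at B3LYP-D3(BJ)/def2-SVP in the gas phase, and every other level is a single point on those structures. How high is the barrier at the level of the optimisation, what is the reaction energy, and how far do the two numbers differ from level to level?

Throughout, energies are given in electronic energy at B3LYP-D3(BJ)/def2-SVP in the gas phase and a barrier is counted from the separated molecules, unless something else is named. The step has a barrier that comes to 14.0 kcal/mol in electronic energy above the separated molecules at B3LYP-D3(BJ)/def2-SVP in the gas phase. Between its two sides the calculation finds a reaction energy of -20.8 kcal/mol in electronic energy between the separate, relaxed molecules of the two sides at B3LYP-D3(BJ)/def2-SVP in the gas phase.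

Take next PBE0-D3(BJ)/def2-SVP, which keeps the basis set. The step then has a barrier that comes to 14.4 kcal/mol in electronic energy above the separated molecules at PBE0-D3(BJ)/def2-SVP//B3LYP-D3(BJ)/def2-SVP in the gas phase, and its two sides stand apart by a reaction energy of -26.8 kcal/mol in electronic energy between the separate, relaxed molecules of the two sides at PBE0-D3(BJ)/def2-SVP//B3LYP-D3(BJ)/def2-SVP in the gas phase. Going from B3LYP-D3(BJ)/def2-SVP to PBE0-D3(BJ)/def2-SVP//B3LYP-D3(BJ)/def2-SVP, in electronic energy in the gas phase, moves the barrier, counted from the separated molecules, by 0.4 kcal/mol: the two values count as about the same.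

The level ωB97X-D/def2-SVP keeps that basis set as well. Here the step has a barrier that comes to 17.3 kcal/mol in electronic energy above the separated molecules at ωB97X-D/def2-SVP//B3LYP-D3(BJ)/def2-SVP in the gas phase, along with a reaction energy of -28.4 kcal/mol in electronic energy between the separate, relaxed molecules of the two sides at ωB97X-D/def2-SVP//B3LYP-D3(BJ)/def2-SVP in the gas phase. Going from B3LYP-D3(BJ)/def2-SVP to ωB97X-D/def2-SVP//B3LYP-D3(BJ)/def2-SVP, in electronic energy in the gas phase, raises the barrier, counted from the separated molecules, by 3.3 kcal/mol.

With that functional on another basis set, the calculation now gives a barrier that comes to 19.2 kcal/mol in electronic energy above the separated molecules at ωB97X-D/6-311+G(d,p)//B3LYP-D3(BJ)/def2-SVP in the gas phase, along with a reaction energy of -25.1 kcal/mol in electronic energy between the separate, relaxed molecules of the two sides at ωB97X-D/6-311+G(d,p)//B3LYP-D3(BJ)/def2-SVP in the gas phase. Going from B3LYP-D3(BJ)/def2-SVP to ωB97X-D/6-311+G(d,p)//B3LYP-D3(BJ)/def2-SVP, in electronic energy in the gas phase, raises the barrier, counted from the separated molecules, by 5.2 kcal/mol.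

The two remaining levels, M06-2X/def2-TZVP and ωB97M-V/def2-TZVP, share one basis set. For the step there is a barrier that comes to 20.2 kcal/mol in electronic energy above the separated molecules at M06-2X/def2-TZVP//B3LYP-D3(BJ)/def2-SVP in the gas phase, with a reaction energy of -29.8 kcal/mol in electronic energy between the separate, relaxed molecules of the two sides at M06-2X/def2-TZVP//B3LYP-D3(BJ)/def2-SVP in the gas phase. Going from B3LYP-D3(BJ)/def2-SVP to M06-2X/def2-TZVP//B3LYP-D3(BJ)/def2-SVP, in electronic energy in the gas phase, raises the barrier, counted from the separated molecules, by 6.2 kcal/mol. The last level brings a barrier that comes to 16.2 kcal/mol in electronic energy above the separated molecules at ωB97M-V/def2-TZVP//B3LYP-D3(BJ)/def2-SVP in the gas phase, with a reaction energy of -33.2 kcal/mol in electronic energy between the separate, relaxed molecules of the two sides at ωB97M-V/def2-TZVP//B3LYP-D3(BJ)/def2-SVP in the gas phase. Going from B3LYP-D3(BJ)/def2-SVP to ωB97M-V/def2-TZVP//B3LYP-D3(BJ)/def2-SVP, in electronic energy in the gas phase, raises the barrier, counted from the separated molecules, by 2.2 kcal/mol.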